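`COc1cc[c:9](-[c:5]2[n:4][o:6][c:2](=O)[o:8]2)cc1>>COc1cc[c:9]([N:4]=[C:5]=[O:8])cc1.O=[C:2]=[O:6]`

`COC(=O)c1cc[c:9](-[c:5]2[n:4][o:6][c:2](=O)[o:8]2)cc1>>COC(=O)c1cc[c:9]([N:4]=[C:5]=[O:8])cc1.O=[C:2]=[O:6]`

The pair shown is made of two reactions of a single class: from left to right as drawn, a loss of carbon dioxide from a dioxazolone to an isocyanate (the Lossen type) each time.

The 4-methoxyphenyl member and the 4-(methoxycarbonyl)phenyl member have the same five-membered ring on the left-hand side. Its atoms are C5, N4, O6, C2 and O8, bonded in that sequence, with O8 joined back to C5. C2 also bears a carbonyl oxygen outside the ring, and C5 bears a substituted benzene ring through C9. Each left-hand side is this one molecule. Each right-hand side is two molecules: an aryl isocyanate, with the chain C9, N4, C5, O8, and carbon dioxide, made of C2, O6 and the carbonyl oxygen. The same bonds change in both reactions. C9-N4 forms, and it is the one new bond between atoms previously unconnected. C9-C5, N4-O6 and C2-O8 break, and the five-membered ring is gone. C5-O8 rises to a double bond in the isocyanate, and O6-C2 rises to a double bond in carbon dioxide. The one group changed is the substituent on the benzene ring: a methoxy group in the 4-methoxyphenyl member, a methoxycarbonyl group in the 4-(methoxycarbonyl)phenyl member. It stands on no atom whose bonds change and next to none. On both sides of each reaction it occupies the para position, three ring bonds from C9.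

Neither the kind of energy nor the level changes: each number is an electronic reaction energy at B3LYP-D3(BJ)/def2-SVP; right-hand side less left-hand side, taken between the separate, relaxed molecules of the two sides: that is either member's reaction energy; reaction energies are ranked with their signs, the more negative being the lower, and not ranked at 1.0 kcal/mol or less apart; reactants and products keep their gas-phase structures, and the solvent model is applied to these in a single-point calculation. In the gas phase, -38.9 kcal/mol is computed as the reaction energy of the 4-methoxyphenyl member, -42.1 kcal/mol as that of the 4-(methoxycarbonyl)phenyl member; the 4-(methoxycarbonyl)phenyl member's reaction energy is the lower of the two, by 3.2 kcal/mol. The 4-methoxyphenyl member has a reaction energy of -38.3 kcal/mol in a conductor-like polarizable continuum model of toluene, the 4-(methoxycarbonyl)phenyl member one of -41.8 kcal/mol; the difference comes to 3.5 kcal/mol, and the lower value belongs to the 4-(methoxycarbonyl)phenyl member. The difference, the 4-(methoxycarbonyl)phenyl member's reaction energy less the 4-methoxyphenyl member's, is what a formal exchange would cost or give: the 4-(methoxycarbonyl)phenyl member's reaction forwards together with the 4-methoxyphenyl member's backwards. The 4-methoxyphenyl member's reaction energy shifts by +0.6 kcal/mol between the gas phase and the conductor-like model of toluene; the 4-(methoxycarbonyl)phenyl member's shifts by +0.3 kcal/mol; that takes the difference from -3.2 kcal/mol to -3.5 kcal/mol: a change of 0.3 kcal/mol. Within the class (269 counted pairs from 190 reactions), the median sizes are 0.6 kcal/mol for the shift of a reaction energy and 0.1 kcal/mol for the change of a difference; in eight pairs out of ten the change stays at 0.3 kcal/mol or less; of 104 pairs with a lower member in the gas phase, that member is still the lower in the conductor-like model of toluene in 100, the other one in none, and the call is too close in 4; that count includes this pair. On a further pair from this class, take the difference in the conductor-like model of toluene to be its value in the gas phase: within 0.3 kcal/mol of that value eight times out of ten; the ranking is kept in 100 of 104 ranked pairs; for a single reaction energy the median shift is 0.6 kcal/mol, two times the difference's 0.1 kcal/mol or more; what is measured is the change of medium, not the error of the continuum model. The rule, applied to this pair, misses by 0.3 kcal/mol, within the 0.3 kcal/mol allowed; in the gas phase as in the conductor-like model of toluene, the lower reaction energy belongs to the 4-(methoxycarbonyl)phenyl member.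

How often such an estimate holds was counted on some computed cases of the class; for further cases it may hold less often.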